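How high is the barrier in this ring? Turn to the drawing.

`c1c2c(ccc1)nccc2C[NH:1][C@@H:6]1[CH2:8][C@H:7]([N:5](C(=O)c2cc(C)cc(c2)C)[CH2:9][CH2:4]1)[c:2]1cccc[cH:3]1`

The chain C9-C4-C6-C8-C7-N5 closes through the bond from N5 back to C9. N5 carries a carbonyl group bearing a benzene ring with its methyl groups. C7 carries a phenyl ring through C2, and C6 carries N1, which leads through a methylene carbon to a quinoline. What moves? The motion is a piperidine ring passing out of its chair. Which chair do you start from? The chair is the one in which N1 on C6 is equatorial and C2 on C7 is axial. Where do your structures and energies come from? The structures and energies were taken from a neural network potential named OrbMol v2.

The forecaster began at N5, reasoning that the amide held this nitrogen nearly flat and that this punished an equatorial group at C7, which was why the phenyl ring sat axial at the start. The starting chair therefore looked well suited, its only cost being the contacts of the axial phenyl ring with the axial hydrogens on C6 and C9. The flat nitrogen also seemed to cheapen torsion around the N5 bonds, which put the barrier a little below that of a plain carbon ring. The end form was pictured as a twist-boat that kept the phenyl ring on C7 pseudo-axial and N1 roughly pseudo-equatorial. Its ordinary cost was cut down for the lost phenyl contacts and the flattened nitrogen, and the forecast settled on an end form only moderately above the start.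

What did the calculation find? From the chair the ring passes to a boat-like form. The group joined through C7-C2 turns as well. In the chair the total pucker of the ring is 0.55 Å, at the top 0.60 Å, in the boat-like form 0.71 Å. The total of the bond angles around N5 is about 355° in the chair, 360° at the top and about 360° in the boat-like form. The measure is gas-phase electronic energy, from the first minimum. The climb meets a 6.6 kcal/mol barrier. The path was traced from a single starting conformer. Counted from the start, the final form is 4.3 kcal/mol higher. The boat-like form then faces a return barrier of 2.3 kcal/mol. The potential mimics ωB97M-V/def2-TZVPD.

How did the forecast fare? For the barrier the guess came to 9.5 kcal/mol, 2.9 kcal/mol too high. For the end minus the start the forecast stood at 3.2 kcal/mol, 1.1 kcal/mol too low. The opposite chair lies beyond this step and was not calculated. A chair with an axial group need not be the lower of the ring's two chairs.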